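What sits on the reacting atoms? The reactant is `C/[N:1]=[CH:5]/[CH:7]=[C:9](/c1cccc(C#N)c1)[O:8][C:4](C)=O`. N1 carries a methyl group and is double-bonded to C5. C5 and C7 each carry one hydrogen, and C7 is double-bonded to C9. C9 carries O8 and a phenyl ring, whose cyano group stands meta to the point of attachment. O8 is bonded to C4, the carbonyl carbon of an acetyl group.

What stands at the other end of the path? The product is `C[N:1](/[CH:5]=[CH:7]\[C:9](c1cccc(C#N)c1)=[O:8])[C:4](C)=O`. Here C4, with its methyl group and its carbonyl oxygen, is bonded to N1. N1 keeps its methyl group and its link to C5. O8 is a ketone oxygen, bonded to C9 alone, and C9 keeps the phenyl ring.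

Which bonds have to change? The acetyl group passes from oxygen to nitrogen: N1-C4 forms and O8-C4 breaks. In the chain between them, C5-C7 rises to a double bond and C9-O8 rises to a double bond. N1-C5 drops to a single bond, and C7-C9 drops to a single bond. As drawn, C5 and O8 stand cis across the double bond C7-C9 of the reactant, and N1 and C9 stand cis across the double bond C5-C7 of the product.

How high is the saddle point between these two structures?

Each number in a solvent rests on single points at the gas-phase geometries, in electronic energy at B3LYP-D3(BJ)/def2-SVP, and is set against the gas phase; the barrier is counted from the minimum at the reactant end of the path; up to 0.5 kcal/mol counts as about the same. In the calculation, the passage of C4 from O8 to N1 has a barrier of 7.0 kcal/mol in the gas phase.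

In acetonitrile the conductor-like model lowers the barrier by 1.8 kcal/mol and SMD lowers it by 1.9 kcal/mol. In toluene the conductor-like model lowers the barrier by 0.9 kcal/mol and SMD lowers it by 1.2 kcal/mol. Of the two solvents in the conductor-like model, acetonitrile gives the lower barrier, by 0.9 kcal/mol.

Charges are IAO charges. The labelled atoms as drawn are the nitrogen N1, the two hydrogen-bearing chain carbons C5 and C7, the ring-bearing carbon C9, the oxygen O8 and the acetyl carbonyl carbon C4, and at them N1-C4 forms, O8-C4 breaks, C5-C7 and C9-O8 rise to double bonds, and N1-C5 and C7-C9 drop to single bonds. At the transition state the labelled atoms bear about as much charge, signs aside, as at the reactant end of the path. Of every 100 steps computed alike whose labelled atoms bear about as much charge, signs aside, at the transition state, acetonitrile in the conductor-like model lowers the barrier in 46, leaves it about the same in 36 and raises it in 18: this step is one of the 46 with the lower barrier; in SMD acetonitrile lowers this step's barrier.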